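`C[N+:4](=[CH2:8])[CH2-:2].C1CC1[C:5]#[CH:6]>>C[N:4]1[CH2:8][CH:6]=[C:5](C2CC2)[CH2:2]1`

`C=C/[CH:8]=[N+:4](/C)[CH2-:2].C1CC1[C:5]#[CH:6]>>C=C[C@H:8]1[N:4](C)[CH2:2][C:5](C2CC2)=[CH:6]1`

Taken from left to right as drawn, the one reaction is a 1,3-dipolar cycloaddition of an azomethine ylide to an alkyne and so is the other.

One group is all that changes: where the hydrogen member has a hydrogen on C8, the vinyl member has a vinyl group. On the left-hand side of each reaction stand two separate molecules. One is the azomethine ylide, a chain of C8, N4 and C2 with a formal plus charge on N4, a formal minus charge on C2, a methyl group on N4 and a C8-N4 double bond. The other is cyclopropylacetylene, whose C6-C5 triple bond has a hydrogen on C6 and the cyclopropyl ring on C5. On the right-hand side of each stands one neutral molecule with a ring of five atoms: N4, C2, C5, C6 and C8. Two bonds form, the single bonds C8-C6 and C2-C5, and neither exists on the left. C8-N4 drops to a single bond, and C6-C5 drops to a double bond. No bond is gone altogether, and the formal charges are gone. The vinyl group sits directly on C8, an atom whose bonds change, on both sides of the vinyl member: on the left on the doubly bonded end of the ylide, on the right on the ring carbon bonded to N4 and C6.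

Neither kind of energy has structures of its own: structures and harmonic frequencies are those of B3LYP-D3(BJ)/def2-SVP; reaction energies are ranked with their signs, the more negative being the lower, and not ranked at 1.0 kcal/mol or less apart; either member's reaction energy is a difference between the separate, relaxed molecules of the two sides: right-hand side less left-hand side; the reaction energies compared come from the single level B3LYP-D3(BJ)/def2-SVP, for the gas phase; free energy is meant at 298.15 K, with each molecule as an ideal gas at 1 atm; two molecules end as one in both reactions: translation and rotation are given up for vibration, a loss of entropy that the free energy counts and the electronic energy does not.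

The hydrogen member has a reaction energy of -85.1 kcal/mol in electronic energy, the vinyl member one of -76.4 kcal/mol: the hydrogen member is lower in reaction energy by 8.7 kcal/mol.

For the reaction energy in free energy the calculation returns -66.4 kcal/mol for the hydrogen member and -58.2 kcal/mol for the vinyl member; the two differ by 8.2 kcal/mol, with the hydrogen member the lower.

Run the vinyl member's reaction forwards and the hydrogen member's backwards, on paper: the energy of that exchange is the vinyl member's reaction energy less the hydrogen member's.

As the kind of energy changes, the hydrogen member's reaction energy shifts by +18.7 kcal/mol, the vinyl member's by +18.2 kcal/mol; the difference reads +8.7 kcal/mol in electronic energy and +8.2 kcal/mol in free energy and so changes by 0.5 kcal/mol.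

The count for this class covers 545 pairs built from 374 reactions: 0.7 kcal/mol is the median size of a difference's change, 17.7 kcal/mol that of a reaction energy's shift; in eight pairs out of ten the change is 1.6 kcal/mol or less; a lower member is named in electronic energy in 468 pairs; in free energy that member stays lower in 429, gives way in none, and the call is too close in 39; that count includes this pair.

Looking ahead to the next pair of this class, take the difference in free energy to be its value in electronic energy: within 1.6 kcal/mol of that value eight times out of ten; the lower member stays the lower in 429 of 468 pairs that can be ranked; single reaction energies are shifted at least twice as much, 17.7 kcal/mol against 0.7 kcal/mol in the median; whether the harmonic treatment is right in itself, these counts do not say.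

Held against that rule, this pair's difference changes by 0.5 kcal/mol, within the rule's 1.6 kcal/mol; the hydrogen member stays the lower member, in electronic energy and in free energy.

How often such an estimate holds was counted on some computed cases of the class; for further cases it may hold less often.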